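`F[C:5]1=[CH:2][CH2:8][CH:4]=[CH:7][CH2:3]1>>F[c:5]1[cH:2][cH:8][cH:4][cH:7][cH:3]1.[H][H]`

`Clc1ccccc1[C:5]1=[CH:2][CH2:8][CH:4]=[CH:7][CH2:3]1>>Clc1ccccc1-[c:5]1[cH:2][cH:8][cH:4][cH:7][cH:3]1.[H][H]`

As drawn, from left to right, either reaction is a loss of dihydrogen from a cyclohexa-1,4-diene to an arene.

One thing differs between the two structures: the group on C5, a fluorine atom in the fluoro member and a 2-chlorophenyl ring in the 2-chlorophenyl member. That ring is joined to C5 through one of its carbons, and its chlorine stands on the carbon next to that one. Each reactant is a six-membered carbon ring with two double bonds. By label, the double bonds are C2-C5 and C7-C4, and the two remaining ring atoms, C8 and C3, each carry two hydrogens. C8 and C3 lie three bonds apart along either way round the ring. For both members the same bonds are at stake: H8-C8 breaks, C3-H3 breaks, and H8-H3 forms. C5 is an end of none of these three bonds, and the group keeps its place there. It stands right next to C3, which loses H3, and two bonds from C8 by way of C2. The products are dihydrogen, from H8 and H3, and the arene: fluorobenzene for the fluoro member, and for the 2-chlorophenyl member a biphenyl with the chlorine-bearing ring still on C5.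

A barrier means, for both members, the height above the reactant at its lowest located minimum; each structure is the one optimised at B3LYP-D3(BJ)/def2-SVP, whatever the level of its energy; no lower barrier is named where the two lie within 1.0 kcal/mol; every barrier below is an electronic energy in the gas phase.

At B3LYP/def2-SVP one finds a barrier of 52.4 kcal/mol for the fluoro member and of 49.1 kcal/mol for the 2-chlorophenyl member: the two lie 3.3 kcal/mol apart, and the 2-chlorophenyl member has the lower barrier.

At B3LYP-D3(BJ)/def2-SVP the barrier is 50.2 kcal/mol for the fluoro member and 46.7 kcal/mol for the 2-chlorophenyl member: the two lie 3.5 kcal/mol apart, and the 2-chlorophenyl member has the lower barrier.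

Going from B3LYP/def2-SVP to B3LYP-D3(BJ)/def2-SVP, the barrier of the fluoro member moves by -2.2 kcal/mol, that of the 2-chlorophenyl member by -2.4 kcal/mol; the gap, the 2-chlorophenyl member's barrier less the fluoro member's, goes from -3.3 kcal/mol to -3.5 kcal/mol: a move of 0.2 kcal/mol.

For the 107 pairs counted in this class, which 71 reactions make up, the median size of a barrier's move is 2.2 kcal/mol, that of a gap's move 0.1 kcal/mol; 0.2 kcal/mol or less holds for eight of ten gaps; 46 of the pairs have a gap that is called at B3LYP/def2-SVP: at B3LYP-D3(BJ)/def2-SVP the order is kept in 43 of these, turned round in none and too close to call in 3; the count holds this pair too.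

For a further pair of this class, the gap at B3LYP-D3(BJ)/def2-SVP is usually found within 0.2 kcal/mol of the gap at B3LYP/def2-SVP; against a gap's 0.1 kcal/mol, a barrier's own median move is 2.2 kcal/mol: twice as much or more; what is counted is how the change of level carries through a pair, not the error of either level.

The gap of this pair moves by 0.2 kcal/mol, which lies within the 0.2 kcal/mol of eight in ten; and the order stands: the lower barrier is the 2-chlorophenyl member's at B3LYP/def2-SVP and at B3LYP-D3(BJ)/def2-SVP.

How often such an estimate holds was counted on some computed cases of the class; for further cases it may hold less often.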